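`C[CH:8]=[N+:3]=[N-:2].CC(=O)OC[C:6]1=[CH:4]CCC1`

How can one saddle point have several barriers, and which number is "the barrier"?

Begin with the ring of five reacting atoms, C8, N3, N2, C6 and C4, in which the bonds change, in the reaction as drawn: `C[CH:8]=[N+:3]=[N-:2].CC(=O)OC[C:6]1=[CH:4]CCC1>>CC(=O)OC[C@@:6]12CCC[C@@H:4]1[C@@H:8](C)[N:3]=[N:2]2`. As drawn, from left to right, this step is a 1,3-dipolar cycloaddition of a diazo compound to an alkene. C8 carries a methyl group, and C6 carries the acetoxymethyl group. C8-C4 forms, N2-C6 forms, C4-C6 drops to a single bond, and C8-N3 drops to a single bond.

So what is open? How high is the saddle point above the two molecules? How far does that figure move from one kind of energy to the next? And how far does it move from one level of theory to another, on the same geometries?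

Unless something else is named, barriers are counted from the separated molecules and given in electronic energy, in the gas phase, at ωB97M-V/def2-TZVP//B3LYP-D3(BJ)/def2-SVP. On that footing, the calculation finds a barrier of 11.8 kcal/mol at ωB97M-V/def2-TZVP//B3LYP-D3(BJ)/def2-SVP in the gas phase, in electronic energy, above the separated molecules.

Now take the kinds of energy in turn. With zero-point energy included, the step has a barrier of 13.3 kcal/mol at ωB97M-V/def2-TZVP//B3LYP-D3(BJ)/def2-SVP in the gas phase, in electronic energy with zero-point energy, above the separated molecules. As a shift, going from electronic energy to electronic energy with zero-point energy at B3LYP-D3(BJ)/def2-SVP in the gas phase raises the barrier, counted from the separated molecules, by 1.5 kcal/mol.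

The enthalpy of activation is the heat content of the saddle point minus that of the separated molecules, with zero-point and thermal motion counted in. The step comes out with a barrier of 12.6 kcal/mol at ωB97M-V/def2-TZVP//B3LYP-D3(BJ)/def2-SVP in the gas phase, in enthalpy, above the separated molecules. Going from electronic energy to enthalpy at B3LYP-D3(BJ)/def2-SVP in the gas phase moves the barrier, counted from the separated molecules, by 0.8 kcal/mol: the two values count as about the same.

Free energy comes next, and here the step has a barrier of 26.6 kcal/mol at ωB97M-V/def2-TZVP//B3LYP-D3(BJ)/def2-SVP in the gas phase, in free energy (harmonic, 1 atm), above the separated molecules. Seen as a shift, going from electronic energy to free energy (harmonic, 1 atm) at B3LYP-D3(BJ)/def2-SVP in the gas phase raises the barrier, counted from the separated molecules, by 14.8 kcal/mol. With the low-mode treatment switched on, the step carries a barrier of 26.9 kcal/mol at ωB97M-V/def2-TZVP//B3LYP-D3(BJ)/def2-SVP in the gas phase, in free energy (low modes after Grimme, 1 atm), above the separated molecules. Back with harmonic modes and the other standard state, it carries a barrier of 24.7 kcal/mol at ωB97M-V/def2-TZVP//B3LYP-D3(BJ)/def2-SVP in the gas phase, in free energy (harmonic, 1 M), above the separated molecules. With the low-mode treatment and that same standard state, we arrive at a barrier of 25.0 kcal/mol at ωB97M-V/def2-TZVP//B3LYP-D3(BJ)/def2-SVP in the gas phase, in free energy (low modes after Grimme, 1 M), above the separated molecules.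

Now hold the structures still and change the level of theory. Keeping the structures of the saddle point and of the minima on both sides as B3LYP-D3(BJ)/def2-SVP gave them, the barrier in electronic energy above the separated molecules in the gas phase is 7.7 kcal/mol at B3LYP-D3(BJ)/def2-SVP, 15.9 kcal/mol at B3LYP/6-31G(d), 10.0 kcal/mol at PBE0-D3(BJ)/def2-TZVP, 10.8 kcal/mol at ωB97X-D/def2-SVP and 11.8 kcal/mol at ωB97M-V/def2-TZVP.

Each of these can be placed beside the level that produced the geometry. Set against B3LYP-D3(BJ)/def2-SVP, B3LYP/6-31G(d)//B3LYP-D3(BJ)/def2-SVP raises the barrier, counted from the separated molecules, by 8.2 kcal/mol; both barriers are in electronic energy in the gas phase. In the second comparison, set against B3LYP-D3(BJ)/def2-SVP, PBE0-D3(BJ)/def2-TZVP//B3LYP-D3(BJ)/def2-SVP raises the barrier, counted from the separated molecules, by 2.3 kcal/mol; both barriers are in electronic energy in the gas phase. In the third comparison, set against B3LYP-D3(BJ)/def2-SVP, ωB97X-D/def2-SVP//B3LYP-D3(BJ)/def2-SVP raises the barrier, counted from the separated molecules, by 3.1 kcal/mol; both barriers are in electronic energy in the gas phase.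

Where does the step lead? The path has a reaction energy of -33.5 kcal/mol at B3LYP-D3(BJ)/def2-SVP in the gas phase, in electronic energy, between the minima at the two ends of the path. The step shows a reaction energy of -40.6 kcal/mol at ωB97M-V/def2-TZVP//B3LYP-D3(BJ)/def2-SVP in the gas phase, in electronic energy, between the minima at the two ends of the path.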